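Start with the reaction as drawn: `C[C:2](C#N)=[N+:8]=[N-:4].C/[N:9]=[CH:5]/CC(F)(F)F>>C[C@@:2]1(C#N)[N:8]=[N:4][N:9](C)[C@H:5]1CC(F)(F)F`. On C2 sit a methyl group and a cyano group, and C2 is joined to N8, which carries the terminal N4. The imine carbon C5 carries one hydrogen and a methylene group that bears a trifluoromethyl group, and the imine nitrogen N9 carries a methyl group. C2-C5 is a new bond, and N4-N9 is a new bond. C2-N8 drops to a single bond. C5-N9 drops to a single bond as well. The product ring has five members: C2, N8, N4, N9 and C5.

As drawn, from left to right, this step is a 1,3-dipolar cycloaddition of a diazo compound to an imine.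

What has to be known before a barrier means anything? Which energy is quoted, from which zero, by which method, and in which medium? Here barriers are counted from the separated molecules; unless something else is named they are given in electronic energy, in the gas phase, at ωB97M-V/def2-TZVP//B3LYP-D3(BJ)/def2-SVP. On that footing, the saddle point has a 22.2 kcal/mol barrier in electronic energy above the separated molecules at ωB97M-V/def2-TZVP//B3LYP-D3(BJ)/def2-SVP in the gas phase.

Is a bare electronic energy enough? Zero-point energy is the energy of vibration that a molecule retains even at absolute zero. With that term included, the calculation has a 23.6 kcal/mol barrier in electronic energy with zero-point energy above the separated molecules at ωB97M-V/def2-TZVP//B3LYP-D3(BJ)/def2-SVP in the gas phase. Enthalpy brings a 22.8 kcal/mol barrier in enthalpy above the separated molecules at ωB97M-V/def2-TZVP//B3LYP-D3(BJ)/def2-SVP in the gas phase.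

What does free energy make of the same saddle point? The harmonic treatment yields a 37.2 kcal/mol barrier in free energy (harmonic, 1 atm) above the separated molecules at ωB97M-V/def2-TZVP//B3LYP-D3(BJ)/def2-SVP in the gas phase. Does the handling of the low modes matter? Handled after Grimme, they give a 37.9 kcal/mol barrier in free energy (low modes after Grimme, 1 atm) above the separated molecules at ωB97M-V/def2-TZVP//B3LYP-D3(BJ)/def2-SVP in the gas phase. And the standard state? The harmonic treatment then comes to a 35.3 kcal/mol barrier in free energy (harmonic, 1 M) above the separated molecules at ωB97M-V/def2-TZVP//B3LYP-D3(BJ)/def2-SVP in the gas phase. The low-mode treatment comes to a 36.0 kcal/mol barrier in free energy (low modes after Grimme, 1 M) above the separated molecules at ωB97M-V/def2-TZVP//B3LYP-D3(BJ)/def2-SVP in the gas phase.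

How much hangs on the method? Side by side, on the geometries optimised at B3LYP-D3(BJ)/def2-SVP, the saddle point's and those of the minima on both sides, the barrier in electronic energy above the separated molecules in the gas phase comes to 19.5 kcal/mol at B3LYP-D3(BJ)/def2-SVP, 22.2 kcal/mol at B3LYP-D3(BJ)/def2-TZVP, 20.6 kcal/mol at PBE0-D3(BJ)/def2-TZVP, 22.5 kcal/mol at ωB97X-D/6-311+G(d,p) and 22.2 kcal/mol at ωB97M-V/def2-TZVP. Each can be checked against the level of the geometry. Taken one at a time, set against B3LYP-D3(BJ)/def2-SVP, B3LYP-D3(BJ)/def2-TZVP//B3LYP-D3(BJ)/def2-SVP raises the barrier, counted from the separated molecules, by 2.7 kcal/mol, both in electronic energy in the gas phase. In the same way, set against B3LYP-D3(BJ)/def2-SVP, PBE0-D3(BJ)/def2-TZVP//B3LYP-D3(BJ)/def2-SVP raises the barrier, counted from the separated molecules, by 1.1 kcal/mol, both in electronic energy in the gas phase. Finally, set against B3LYP-D3(BJ)/def2-SVP, ωB97X-D/6-311+G(d,p)//B3LYP-D3(BJ)/def2-SVP raises the barrier, counted from the separated molecules, by 3.0 kcal/mol, both in electronic energy in the gas phase.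

Does a continuum medium change the number? For the polar medium, going from the gas phase to a conductor-like polarizable continuum model of acetonitrile at B3LYP-D3(BJ)/def2-SVP, in electronic energy, moves the barrier, counted from the separated molecules, by 0.5 kcal/mol, which counts as about the same, and going from the gas phase to the SMD (solvation model based on density) continuum model of acetonitrile at B3LYP-D3(BJ)/def2-SVP, in electronic energy, moves the barrier, counted from the separated molecules, by 0.4 kcal/mol, which counts as about the same. For the remaining medium, going from the gas phase to a conductor-like polarizable continuum model of toluene at B3LYP-D3(BJ)/def2-SVP, in electronic energy, moves the barrier, counted from the separated molecules, by 0.3 kcal/mol, which counts as about the same, and going from the gas phase to the SMD (solvation model based on density) continuum model of toluene at B3LYP-D3(BJ)/def2-SVP, in electronic energy, moves the barrier, counted from the separated molecules, by 0.4 kcal/mol, which counts as about the same.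

Where does the step lead? The path ends with a -14.3 kcal/mol reaction energy in electronic energy between the minima at the two ends of the path at B3LYP-D3(BJ)/def2-SVP in the gas phase. The step has a -19.8 kcal/mol reaction energy in electronic energy between the minima at the two ends of the path at ωB97M-V/def2-TZVP//B3LYP-D3(BJ)/def2-SVP in the gas phase.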